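The bonds to be made and broken are read from `CCC[S@@:6](=O)CC.C[C:2](=[O:8])[O:3][OH:5]>>CCC[S@@:6](=O)(CC)=[O:5].C[C:2]([OH:8])=[O:3]`. S6-O5 and H5-O8 are the new bonds, while O5-H5 and O5-O3 are lost. In the same step, C2-O8 drops to a single bond and O3-C2 rises to a double bond. Atom O5 thus passes to the sulfur, and H5 passes from O5 to O8. On the sulfur side, S6 carries a propyl group, an ethyl group and one oxygen on the left, and these three stay in place on the right, where O5 joins them as a second oxygen.

The step drawn here, read from left to right, is an oxidation of a sulfoxide to a sulfone by a peracid.

The saddle point and the minima on both sides were optimised at B3LYP-D3(BJ)/def2-SVP, and each further level discussed here is a single point on those geometries. Two questions stand open. How high is the barrier, and what is the reaction energy? A third concerns the levels themselves: how far do these numbers differ from one level to another?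

The level is B3LYP-D3(BJ)/def2-SVP in the gas phase and the energies are given in electronic energy, unless something else is named; a barrier is counted from the separated molecules. For the step as optimised, the calculation yields a 4.1 kcal/mol barrier in electronic energy above the separated molecules at B3LYP-D3(BJ)/def2-SVP in the gas phase. The two ends of the step are separated by a reaction energy of -54.8 kcal/mol in electronic energy between the separate, relaxed molecules of the two sides at B3LYP-D3(BJ)/def2-SVP in the gas phase.

The first single point leaves out the dispersion term and keeps the remainder of the level. It gives an 8.8 kcal/mol barrier in electronic energy above the separated molecules at B3LYP/def2-SVP//B3LYP-D3(BJ)/def2-SVP in the gas phase. In the same comparison, at B3LYP-D3(BJ)/def2-SVP, in electronic energy, the D3(BJ) dispersion term lowers the barrier, counted from the separated molecules, by 4.7 kcal/mol. The two ends of the step now stand at a reaction energy of -53.5 kcal/mol in electronic energy between the separate, relaxed molecules of the two sides at B3LYP/def2-SVP//B3LYP-D3(BJ)/def2-SVP in the gas phase.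

The next level changes the functional and keeps the basis set and the dispersion term. Here the step has a 7.6 kcal/mol barrier in electronic energy above the separated molecules at PBE0-D3(BJ)/def2-SVP//B3LYP-D3(BJ)/def2-SVP in the gas phase. Against the geometry's own level, going from B3LYP-D3(BJ)/def2-SVP to PBE0-D3(BJ)/def2-SVP//B3LYP-D3(BJ)/def2-SVP, in electronic energy in the gas phase, raises the barrier, counted from the separated molecules, by 3.5 kcal/mol. Its figure for the whole step is a reaction energy of -58.6 kcal/mol in electronic energy between the separate, relaxed molecules of the two sides at PBE0-D3(BJ)/def2-SVP//B3LYP-D3(BJ)/def2-SVP in the gas phase.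

Two levels remain, and each differs from the geometry's own in both functional and basis set. The calculation arrives at an 18.0 kcal/mol barrier in electronic energy above the separated molecules at M06-2X/6-31G(d)//B3LYP-D3(BJ)/def2-SVP in the gas phase. Put against the starting level, going from B3LYP-D3(BJ)/def2-SVP to M06-2X/6-31G(d)//B3LYP-D3(BJ)/def2-SVP, in electronic energy in the gas phase, raises the barrier, counted from the separated molecules, by 13.9 kcal/mol. For the whole step there is a reaction energy of -58.7 kcal/mol in electronic energy between the separate, relaxed molecules of the two sides at M06-2X/6-31G(d)//B3LYP-D3(BJ)/def2-SVP in the gas phase.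

The last single point brings a 16.1 kcal/mol barrier in electronic energy above the separated molecules at ωB97M-V/def2-TZVP//B3LYP-D3(BJ)/def2-SVP in the gas phase, and the whole step comes to a reaction energy of -71.7 kcal/mol in electronic energy between the separate, relaxed molecules of the two sides at ωB97M-V/def2-TZVP//B3LYP-D3(BJ)/def2-SVP in the gas phase. Measured from the starting level, going from B3LYP-D3(BJ)/def2-SVP to ωB97M-V/def2-TZVP//B3LYP-D3(BJ)/def2-SVP, in electronic energy in the gas phase, raises the barrier, counted from the separated molecules, by 12.0 kcal/mol.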